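`FC(F)(F)[C:5]([CH:7]=[CH2:3])=[CH2:4].C[N:9]=[O:1]`

Question: what does replacing the methyl group on C5 of the diene by a trifluoromethyl group do to the barrier of its cycloaddition with the nitroso compound `CN=O`?

Start from the structures. The trifluoromethyl member is `FC(F)(F)[C:5]([CH:7]=[CH2:3])=[CH2:4].C[N:9]=[O:1]>>C[N:9]1[CH2:3][CH:7]=[C:5](C(F)(F)F)[CH2:4][O:1]1`, and its diene is `[CH2:3]=[CH:7][C:5](=[CH2:4])C(F)(F)F`. The methyl member uses the diene `[CH2:3]=[CH:7][C:5](=[CH2:4])C` and gives `C[C:5]1=[CH:7][CH2:3][N:9](C)[O:1][CH2:4]1`. In both, C3-N9 forms and C4-O1 forms, and the drawn product holds a ring of six atoms. C5, which bears the varied group, takes on no new bond itself. It stands next to C4, the methylene end that bonds to O1, and next to C7. C3, the end that bonds to N9, lies one atom further off.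

The forecaster reasoned that electron density would flow from the diene into the nitroso group. It reasoned that a methyl group on C5 should feed density into the diene and toward C4. The trifluoromethyl group was expected to pull density out of the diene and away from C4. The forecaster expected the methyl member to have the lower barrier, with a clear gap between the two.

A word on convention: energies are given in electronic energy at ωB97M-V/def2-TZVP//B3LYP-D3(BJ)/def2-SVP in the gas phase, unless something else is named, and a barrier is counted from the separated molecules. On the order of the two barriers, the blind forecast that the methyl member would have the lower barrier does not hold: the barrier in electronic energy above the separated molecules at ωB97M-V/def2-TZVP//B3LYP-D3(BJ)/def2-SVP in the gas phase for the methyl member, 14.8 kcal/mol, is higher than that for the trifluoromethyl member, 11.3 kcal/mol. The blind forecast of 3.5 kcal/mol for the gap by which the methyl member would lie below the other, both barriers taken in electronic energy above the separated molecules at ωB97M-V/def2-TZVP//B3LYP-D3(BJ)/def2-SVP in the gas phase, came out 7.0 kcal/mol too large. Going from one member to the other, the barrier in electronic energy above the separated molecules at ωB97M-V/def2-TZVP//B3LYP-D3(BJ)/def2-SVP in the gas phase of the trifluoromethyl member lies 3.5 kcal/mol below that of the methyl member.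

Now the two transition states, each a ring of six reacting atoms in the endo arrangement. For what comes next, the bond orders are of Wiberg's kind, in the IAO basis, at B3LYP-D3(BJ)/def2-SVP. The varied group stands beside C4. The bond to ask about is C4-O1, set against C3-N9 at the other end of the diene. The calculation finds that at the transition state of the trifluoromethyl member, C3-N9 is further along than C4-O1. Likewise, C3-N9 is further along than C4-O1 at the transition state of the methyl member. As to the place along the path, the transition state is early in both members. Set side by side, the two members are about the same in the mean share of their change in bond order that the two forming bonds have made, the share of its change in bond order that C3-N9 has made, the share of its change in bond order that C4-O1 has made and the synchronicity, all at the transition state.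

Where does the step end? In the computed energies of the products, the reaction energy in electronic energy between the separate, relaxed molecules of the two sides at ωB97M-V/def2-TZVP//B3LYP-D3(BJ)/def2-SVP in the gas phase for the methyl member, -35.8 kcal/mol, is higher than that for the trifluoromethyl member, -37.8 kcal/mol.

Finally, the same question at the level of the geometries themselves: the barrier in electronic energy above the separated molecules at B3LYP-D3(BJ)/def2-SVP in the gas phase for the trifluoromethyl member, 1.9 kcal/mol, is lower than that for the methyl member, 5.4 kcal/mol.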